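A: On seeing `O(C[C@@H]1N(CCn2c(CC)n[c:5]([Cl:4])c12)[C@H](c1ccccc1)C(=O)NC)c1cccc(C(F)(F)F)c1.C1CC[NH:8]C1>>c1(n2CCN([C@H](c2[c:5]([NH+:8]2CCCC2)n1)COc1cc(C(F)(F)F)ccc1)[C@H](c1ccccc1)C(=O)NC)CC.[Cl-:4]` the forecaster thought the ring would be a poor electrophile.

B: What exactly is drawn there?

A: The drawing shows an attack by a neutral amine on a chlorine-bearing heteroaryl carbon. The pyrrolidine brings N8 and the substrate brings C5, which bears Cl4. C5-N8 forms and C5-Cl4 breaks. The drawn product has a positive charge on N8 and stands beside a chloride ion, and N8 keeps its hydrogen.

B: How did the forecaster get from the poor electrophile to a barrier?

A: It reasoned that the ring was electron-rich, with only one neighbouring nitrogen to help C5. The forecaster judged the remote aryl ether and trifluoromethyl groups to be of no account. The forecaster argued that separating an ammonium centre from chloride in the gas phase would be very costly.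

B: Did it allow for any relief?

A: It expected some from the hydrogen on N8 bending toward the departing chloride in a weak contact. The attraction within the ion pair should help as well. Those two effects were thought to keep the barrier finite.

B: And what did it picture for the two bonds at the transition state?

A: The forecaster pictured a late transition state because it thought the product side strongly uphill. C5-N8 should be nearly formed, only modestly longer than in the product, and C5-Cl4 should be stretched a good deal beyond its reactant length.

B: Now the calculation. Where do its numbers come from?

A: The source of both energies and geometries is a neural network potential named OrbMol v2. Gas-phase free energy (Grimme's treatment of low modes, 1 atm and 298 K) is meant, counted from the complex of the two partners.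

B: How high is this step, then?

A: The calculation gives a barrier that comes to 43.3 kcal/mol. The blind guess of 48.0 kcal/mol for the barrier turned out 4.7 kcal/mol too high. Only one starting arrangement and conformer of the partners was followed.

B: What do the bonds look like at the top?

A: Charges and Wiberg bond orders are those of GFN2-xTB. The optimised structure shows C5-N8 with a bond order of 0.48 at the transition state and C5-Cl4 with a bond order of 0.64.

B: And the forming bond in ångströms?

A: The computed product has a C5-N8 length of 1.44 Å at the path's end, and the saddle structure has C5-N8 of length 1.82 Å in the transition state. The guess of 1.65 Å for C5-N8 proved 0.17 Å too short.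

B: The breaking bond?

A: The reactant shows C5-Cl4 at 1.72 Å in the path's first minimum, and the saddle structure shows a C5-Cl4 length of 2.01 Å at the saddle point. The guess of 2.40 Å for C5-Cl4 came out 0.39 Å too long. The potential was built to copy ωB97M-V in def2-TZVPD. A shift fitted to DFT on like steps lowered the energy of the saddle point by three tenths of a kcal/mol.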